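A: Read the drawing: `O=C(C(F)(F)F)/[C:7](=[CH:9]\COC[CH:5]=[CH2:4])[CH:2]=[CH2:6]>>O=C(C(F)(F)F)[C:7]1=[CH:2][CH2:6][CH2:4][C@H:5]2COC[C@H:9]21`. C7 carries the trifluoroacetyl group, C9 and C5 each carry one methylene of the ether link between them, and C6 and C4 are methylene ends.

B: Which bonds must change?

A: C9-C5 and C6-C4 form. C7-C2 rises to a double bond, while C9-C7, C2-C6 and C5-C4 drop to single bonds. The product as drawn holds a six-membered carbon ring fused to a five-membered ring that contains the oxygen.

A: As drawn, from left to right, this step is an intramolecular Diels-Alder reaction.

B: Where do the geometries come from?

A: The saddle point and the minima on both sides were optimised at B3LYP-D3(BJ)/def2-SVP, and at the saddle point the ring fusion is cis. Every other level here is a single point on those structures.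

B: So two questions stay open. How high is the barrier at each level, and what is the reaction energy at each?

A: Start with the level of the geometries. Unless the sentence names something else, read every energy as electronic energy at B3LYP-D3(BJ)/def2-SVP in the gas phase and every barrier as measured from the reactant at its lowest located minimum. The calculation gives a barrier of 20.4 kcal/mol in electronic energy above the reactant at its lowest located minimum at B3LYP-D3(BJ)/def2-SVP in the gas phase. Across the whole step it finds a -42.4 kcal/mol reaction energy in electronic energy between the reactant and the product, each at its lowest located minimum at B3LYP-D3(BJ)/def2-SVP in the gas phase.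

B: Now the basis set alone changes. What does B3LYP-D3(BJ)/def2-TZVP give on the same geometries?

A: It comes to a barrier of 21.3 kcal/mol in electronic energy above the reactant at its lowest located minimum at B3LYP-D3(BJ)/def2-TZVP//B3LYP-D3(BJ)/def2-SVP in the gas phase. For the whole step, the same geometries yield a -38.2 kcal/mol reaction energy in electronic energy between the reactant and the product, each at its lowest located minimum at B3LYP-D3(BJ)/def2-TZVP//B3LYP-D3(BJ)/def2-SVP in the gas phase. From B3LYP-D3(BJ)/def2-SVP to B3LYP-D3(BJ)/def2-TZVP//B3LYP-D3(BJ)/def2-SVP the barrier, counted from the reactant at its lowest located minimum, moves by 0.9 kcal/mol: the two values count as about the same; both barriers are in electronic energy in the gas phase.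

B: Keep that basis set and change the functional. What does M06-2X/def2-TZVP give?

A: Here the step has a barrier of 24.7 kcal/mol in electronic energy above the reactant at its lowest located minimum at M06-2X/def2-TZVP//B3LYP-D3(BJ)/def2-SVP in the gas phase. Its two minima are separated by a -42.9 kcal/mol reaction energy in electronic energy between the reactant and the product, each at its lowest located minimum at M06-2X/def2-TZVP//B3LYP-D3(BJ)/def2-SVP in the gas phase. From B3LYP-D3(BJ)/def2-SVP to M06-2X/def2-TZVP//B3LYP-D3(BJ)/def2-SVP the barrier, counted from the reactant at its lowest located minimum, rises by 4.3 kcal/mol; both barriers are in electronic energy in the gas phase.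

B: And ωB97M-V/def2-TZVP, on the same structures?

A: On those geometries the saddle point stands at a barrier of 25.4 kcal/mol in electronic energy above the reactant at its lowest located minimum at ωB97M-V/def2-TZVP//B3LYP-D3(BJ)/def2-SVP in the gas phase. The two minima come out with a -45.2 kcal/mol reaction energy in electronic energy between the reactant and the product, each at its lowest located minimum at ωB97M-V/def2-TZVP//B3LYP-D3(BJ)/def2-SVP in the gas phase. From B3LYP-D3(BJ)/def2-SVP to ωB97M-V/def2-TZVP//B3LYP-D3(BJ)/def2-SVP the barrier, counted from the reactant at its lowest located minimum, rises by 5.0 kcal/mol; both barriers are in electronic energy in the gas phase.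

B: One level remains. What does ωB97X-D/def2-SVP give on the same geometries?

A: The computed saddle point stands at a barrier of 24.4 kcal/mol in electronic energy above the reactant at its lowest located minimum at ωB97X-D/def2-SVP//B3LYP-D3(BJ)/def2-SVP in the gas phase. Between the minima lies a -50.5 kcal/mol reaction energy in electronic energy between the reactant and the product, each at its lowest located minimum at ωB97X-D/def2-SVP//B3LYP-D3(BJ)/def2-SVP in the gas phase. From B3LYP-D3(BJ)/def2-SVP to ωB97X-D/def2-SVP//B3LYP-D3(BJ)/def2-SVP the barrier, counted from the reactant at its lowest located minimum, rises by 4.0 kcal/mol; both barriers are in electronic energy in the gas phase.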